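`C=C[N:2]=[N+:5]=[N-:1].COC(OC)/[CH:8]=[CH:7]/C`

A vinyl group sits on N2 of the azide, and N1 is the terminal nitrogen of that azide. Across the alkene, C7 carries a methyl group and C8 carries an acetal carbon with two methoxy groups. The step is drawn as `C=C[N:2]=[N+:5]=[N-:1].COC(OC)/[CH:8]=[CH:7]/C>>C=C[N:2]1[N:5]=[N:1][C@@H:8](C(OC)OC)[C@@H:7]1C`. As drawn, from left to right, this step is a 1,3-dipolar cycloaddition of an azide to an alkene. The new bonds N2-C7 and N1-C8 close a five-membered ring of N2, N5, N1, C8 and C7. C7-C8 drops to a single bond, and N2-N5 drops to a single bond.

The forecaster reasoned that the conjugation of the vinyl group with the azide would be partly lost at the pyramidal ring nitrogen N2, and that this loss would trim the exothermicity and slightly lift the barrier. The forecaster judged the methyl group a weak donor and the acetal roughly neutral, so the frontier-orbital gap should stay fairly wide. The forecaster expected a barrier a bit above that of the unsubstituted parent case, given the two substituents and the lost conjugation. The forecaster also expected a negative reaction energy tempered by the same effects.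

For the numbers that follow, here the level is ωB97M-V/def2-TZVP//B3LYP-D3(BJ)/def2-SVP in the gas phase, energies are told in electronic energy and a barrier is measured from the separated molecules, save where something else is named. The calculation gives an 18.9 kcal/mol barrier at ωB97M-V/def2-TZVP//B3LYP-D3(BJ)/def2-SVP in the gas phase, in electronic energy, above the separated molecules. The blind forecast of 24.0 kcal/mol for the barrier in electronic energy above the separated molecules at ωB97M-V/def2-TZVP//B3LYP-D3(BJ)/def2-SVP in the gas phase lies 5.1 kcal/mol over the calculated value.

The same saddle point carries other numbers in other kinds of energy. The first correction leaves a 19.9 kcal/mol barrier at ωB97M-V/def2-TZVP//B3LYP-D3(BJ)/def2-SVP in the gas phase, in electronic energy with zero-point energy, above the separated molecules. The next kind of energy brings a 19.5 kcal/mol barrier at ωB97M-V/def2-TZVP//B3LYP-D3(BJ)/def2-SVP in the gas phase, in enthalpy, above the separated molecules. The free energy of activation is the difference in Gibbs free energy between the saddle point and the separated reactants. For this step the computed value is a 32.2 kcal/mol barrier at ωB97M-V/def2-TZVP//B3LYP-D3(BJ)/def2-SVP in the gas phase, in free energy (harmonic, 1 atm), above the separated molecules. Another treatment of the low modes brings a 33.3 kcal/mol barrier at ωB97M-V/def2-TZVP//B3LYP-D3(BJ)/def2-SVP in the gas phase, in free energy (low modes after Grimme, 1 atm), above the separated molecules. A change of standard state brings a 30.3 kcal/mol barrier at ωB97M-V/def2-TZVP//B3LYP-D3(BJ)/def2-SVP in the gas phase, in free energy (harmonic, 1 M), above the separated molecules and a 31.4 kcal/mol barrier at ωB97M-V/def2-TZVP//B3LYP-D3(BJ)/def2-SVP in the gas phase, in free energy (low modes after Grimme, 1 M), above the separated molecules.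

The method can also be varied while the structures stay as they are. Keeping the structures of the saddle point and of the minima on both sides as B3LYP-D3(BJ)/def2-SVP gave them, the barrier in electronic energy above the separated molecules in the gas phase is 12.5 kcal/mol at B3LYP-D3(BJ)/def2-SVP, 11.5 kcal/mol at B3LYP-D3(BJ)/6-31G(d), 21.7 kcal/mol at M06-2X/def2-TZVP and 18.9 kcal/mol at ωB97M-V/def2-TZVP. The same comparison can be put as a shift: with B3LYP-D3(BJ)/def2-SVP as the reference, M06-2X/def2-TZVP//B3LYP-D3(BJ)/def2-SVP gives a barrier, counted from the separated molecules, that is 9.2 kcal/mol higher, in electronic energy in the gas phase.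

The step ends in the five-membered ring `C=CN1N=N[C@@H](C(OC)OC)[C@@H]1C`. The path has a reaction energy of -26.5 kcal/mol at ωB97M-V/def2-TZVP//B3LYP-D3(BJ)/def2-SVP in the gas phase, in electronic energy, between the minima at the two ends of the path. The same path shows a reaction energy of -22.2 kcal/mol at B3LYP-D3(BJ)/def2-SVP in the gas phase, in electronic energy, between the minima at the two ends of the path. The two sides show a reaction energy of -35.3 kcal/mol at ωB97M-V/def2-TZVP//B3LYP-D3(BJ)/def2-SVP in the gas phase, in electronic energy, between the separate, relaxed molecules of the two sides. The blind forecast of -28.0 kcal/mol for the reaction energy in electronic energy between the separate, relaxed molecules of the two sides at ωB97M-V/def2-TZVP//B3LYP-D3(BJ)/def2-SVP in the gas phase lies 7.3 kcal/mol over the calculated value.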